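The forecaster could see the two drawn structures, the list of bonds that change, and the method to be used; it could see no energy, no length and no bond order. The starting material is `C=C(O)[CH:9]([CH:8]=O)[CH:3]=[C:2]=C` and the product is `C=C(O)/[CH:9]=[CH:3]/[C:2](=C)[CH:8]=O`. Reading the drawings, the formyl carbon C8 sits on C9, the carbon that also carries the enol group and the allene. In the product C8 sits on C2, the middle carbon of the former allene. C8-C9 breaks and C2-C8 forms. C9-C3 rises to a double bond and C2-C3 drops to a single bond. The reacting atoms C2, C3, C9 and C8 make up a ring of four atoms at the transition state.

From these drawings the forecaster reasoned that the step should release a good deal of energy, since a cumulated allene would be traded for a conjugated diene extended at both ends. It thought, all the same, that moving a carbon group across a three-atom frame would be costly. The forecaster pictured a bridging arrangement in which both partial bonds to C8 would be stretched. It expected the enol group on C9 to spread out whatever would build up at C9 as the old bond lengthens. It also expected the carbonyl oxygen to lend a lone pair to the new bond at C2. The forecaster concluded that both effects should bring the barrier down from what it would otherwise be.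

On geometry, the forecaster reasoned that the migrating carbon should lie roughly midway between its old and its new partner. It expected the breaking bond to be slightly the shorter of the two, since the more stable product should pull the saddle point toward the starting side. It guessed a central transition state.

Now to the calculated structure, beginning with the old bond. The starting minimum has C8-C9 measuring 1.54 Å at the reactant end of the path, and the saddle point has C8-C9 measuring 2.05 Å at the transition state. The forecast of 2.10 Å for C8-C9 was 0.05 Å too long, which counts as a hit. The new bond comes next: the optimised saddle point shows C2-C8 measuring 2.04 Å, on the way to C2-C8 measuring 1.49 Å at the product end of the path. As to this distance, the blind forecast of 2.15 Å for C2-C8 at the transition state was 0.11 Å too long, which counts as a hit.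

For how far the bonds have come, the bond orders are of Wiberg's kind, in the IAO basis and the charges are IAO charges, at B3LYP-D3(BJ)/def2-SVP. At the saddle point, C8-C9 stands at 59% of its change in bond order at the transition state, and C2-C8 stands at 34% of its change in bond order. On average the two forming and breaking bonds stand at 47% of their change in bond order. On the position of the saddle point along the path, the blind forecast that the transition state would be central holds: this is a central transition state.

That leaves the cost of the step. A word on conventions: energies are given in electronic energy at M06-2X/def2-TZVP//B3LYP-D3(BJ)/def2-SVP in the gas phase, unless something else is named, and a barrier is counted from the minimum at the reactant end of the path. The calculation finds a reaction energy in electronic energy between the minima at the two ends of the path at M06-2X/def2-TZVP//B3LYP-D3(BJ)/def2-SVP in the gas phase that comes to -17.7 kcal/mol. The climb to the four-atom ring comes out as a barrier of 52.6 kcal/mol in electronic energy above the minimum at the reactant end of the path at M06-2X/def2-TZVP//B3LYP-D3(BJ)/def2-SVP in the gas phase. The blind forecast of 36.0 kcal/mol for the barrier in electronic energy above the minimum at the reactant end of the path at M06-2X/def2-TZVP//B3LYP-D3(BJ)/def2-SVP in the gas phase was 16.6 kcal/mol too low.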